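The forecaster saw the structures, the bonds that change, the level and the medium, and it saw no number from the calculation. The step in front of it is `C[S:2]Cc1cccc(Cl)c1.C=C[CH2:9][Cl:4]>>C=C[CH2:9][S@@+:2](C)Cc1cccc(Cl)c1.[Cl-:4]`. The step drawn here, read from left to right, is a bimolecular alkylation of a sulfide by an alkyl halide to a sulfonium salt. Partner A is `C[S:2]Cc1cccc(Cl)c1`, which bears S2, and partner B is `C=C[CH2:9][Cl:4]`, which bears Cl4 and C9. In partner A, S2 carries a methyl group and a benzyl group whose ring bears a chlorine atom. In partner B, C9 is the methylene carbon between the vinyl group and Cl4. The drawn change concerns two bonds: S2-C9 forms and C9-Cl4 breaks. The two neutral molecules on the left give, on the right, a cation with its positive formal charge on S2 and a chloride anion.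

The forecaster pictured two neutral molecules passing to an ion pair. It reasoned that a soft and polarizable sulfur should suit a soft allylic carbon. The forecaster thought that the chlorine on the ring would weaken sulfur only slightly. The forecaster expected the neighbouring vinyl group to ease the substitution at C9 by conjugation. Chloride was expected to leave readily. From such points the forecaster inferred a single value for the barrier. For the transition state it expected C9-Cl4 to be stretched well beyond its normal length. The forecaster reasoned that S2-C9 should still be long at that point, since sulfur is large and the forming bond should be weak at that stage. The forecaster judged the two bond changes to be roughly balanced, and it concluded that the transition state should be central.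

The calculation locates a saddle point with a single imaginary frequency of 267i cm-1. The path runs in one stage. The leaving group is the place to begin. Along the breaking bond the optimised structures have a C9-Cl4 distance of 1.85 Å at the reactant end of the path and a C9-Cl4 distance of 2.48 Å at the transition state. The forecast of 2.30 Å for C9-Cl4 was 0.18 Å too short. The new bond is the next question. On the sulfur side come an S2-C9 distance of 1.85 Å at the product end of the path and an S2-C9 distance of 2.63 Å at the transition state. The forecast of 2.40 Å for S2-C9 was 0.23 Å too short. The arrangement of the three reacting atoms is given by an angle S2-C9-Cl4 of 162° at the transition state.

Bond orders are Wiberg bond orders in the IAO basis and charges are IAO charges, at B3LYP-D3(BJ)/ma-def2-SVP (with p functions on hydrogen). The saddle point shows an S2-C9 bond order of 0.29 at the transition state and a C9-Cl4 bond order of 0.35. S2-C9 has made 32% of its change in bond order, and C9-Cl4 has made 63% of its change in bond order. By this measure the two bond changes are less balanced than the forecaster expected. On average the two forming and breaking bonds stand at 47% of their change in bond order. The blind forecast that the transition state would be central holds: the transition state is central. C9-Cl4 is further along than S2-C9 at the transition state. The same structure has a synchronicity of 0.67 at the transition state. S2-C9 makes up 47% of the stretching of the two forming and breaking bonds in the imaginary mode, and C9-Cl4 makes up 53% of the stretching of the two forming and breaking bonds in the imaginary mode.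

Charge moves across the reacting atoms as well. The sulfur atom S2 carries 0.04 e on S2 at the reactant end of the path and 0.25 e on S2 at the transition state. The chlorine atom Cl4 carries -0.19 e on Cl4 at the reactant end of the path and -0.70 e on Cl4 at the transition state. Partner A has given up 0.28 e of charge at the transition state, and partner B has taken up 0.28 e of charge at the transition state.

The remaining question is the height of the climb. Unless something else is named, an energy here is an electronic energy at B3LYP-D3(BJ)/def2-TZVP on geometries from B3LYP-D3(BJ)/ma-def2-SVP (with p functions on hydrogen) in a conductor-like polarizable continuum model of acetonitrile, and a barrier is counted from the separated molecules; the geometries were optimised in that medium too. The frontier orbitals of the two molecules offer a first view of the pairing. The gap from the HOMO of partner B to the LUMO of partner A at B3LYP-D3(BJ)/ma-def2-SVP (with p functions on hydrogen), 6.6 eV, is larger than the gap from the HOMO of partner A to the LUMO of partner B at B3LYP-D3(BJ)/ma-def2-SVP (with p functions on hydrogen), 5.4 eV. Next comes the cost of reaching the saddle point, set against what the two partners gain from each other there. The 0.1 kcal/mol of electronic energy to distort partner A, the 17.9 kcal/mol of electronic energy to distort partner B and the electronic interaction energy of -10.6 kcal/mol between them add up to the barrier of 7.4 kcal/mol in electronic energy above the separated molecules at B3LYP-D3(BJ)/ma-def2-SVP (with p functions on hydrogen) in a conductor-like polarizable continuum model of acetonitrile. The continuum has its own entry in the account. Going from the gas phase to a conductor-like polarizable continuum model of acetonitrile at B3LYP-D3(BJ)/ma-def2-SVP (with p functions on hydrogen), both on the geometries optimised in a conductor-like polarizable continuum model of acetonitrile, in electronic energy, lowers the barrier, counted from the separated molecules, by 12.1 kcal/mol. The methods can then be set side by side. On the geometries optimised at B3LYP-D3(BJ)/ma-def2-SVP (with p functions on hydrogen), the saddle point's and those of the minima on both sides, the barrier in electronic energy above the separated molecules in a conductor-like polarizable continuum model of acetonitrile comes to 7.4 kcal/mol at B3LYP-D3(BJ)/ma-def2-SVP (with p functions on hydrogen), 15.0 kcal/mol at PBE0-D3(BJ)/def2-TZVP, 18.9 kcal/mol at ωB97M-V/def2-TZVP, 18.4 kcal/mol at ωB97X-D/def2-TZVP and 10.5 kcal/mol at B3LYP-D3(BJ)/def2-TZVP. The blind forecast of 22.0 kcal/mol for the barrier in electronic energy above the separated molecules at B3LYP-D3(BJ)/def2-TZVP//B3LYP-D3(BJ)/ma-def2-SVP (with p functions on hydrogen) in a conductor-like polarizable continuum model of acetonitrile was 11.5 kcal/mol too high.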